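`FC(F)(F)[C:4]#[N+:6][O-:2].N#CC/[N:9]=[CH:1]/c1ccccc1>>N#CC[N:9]1[C:4](C(F)(F)F)=[N:6][O:2][C@@H:1]1c1ccccc1`

`FC(F)(F)[C:4]#[N+:6][O-:2].FC(F)(F)/[N:9]=[CH:1]/c1ccccc1>>FC(F)(F)[C:4]1=[N:6][O:2][C@H:1](c2ccccc2)[N:9]1C(F)(F)F`

The two reactions shown share their class: either one, taken from left to right as drawn, is a 1,3-dipolar cycloaddition of a nitrile oxide to an imine.

The single change between the two reactions is the group on N9: a cyanomethyl group in the cyanomethyl member, a trifluoromethyl group in the trifluoromethyl member. The left-hand side of each reaction holds two separate molecules. One of them is the same nitrile oxide in both members, a chain of C4, N6 and O2 with a trifluoromethyl group on C4, a formal positive charge on N6 and a formal negative charge on O2. The other is an imine, with a double bond N9-C1, a phenyl ring on C1 and the varied group on N9. The right-hand side of each reaction holds one molecule with a five-membered ring, in which N9, C4, N6, O2 and C1 stand in that sequence and C1 closes back onto N9. Two bonds are new on this side: C4-N9 and O2-C1. The triple bond C4-N6 is drawn as a double bond here, N9-C1 drops to a single bond, and the formal charges on N6 and O2 are gone. No bond breaks outright. The varied group sits directly on N9, an atom whose bonds change, on both sides: on the imine nitrogen at the left, on the ring nitrogen between C4 and C1 at the right. In the cyanomethyl member it is attached through its methylene carbon, which carries the cyano group.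

Reactants and products keep their gas-phase structures, and the solvent model is applied to these in a single-point calculation; one definition serves both members: right-hand side less left-hand side, taken between the separate, relaxed molecules of the two sides; lower means further towards the negative; at 1.0 kcal/mol or less apart, two reaction energies are too close to call; neither the kind of energy nor the level changes: each number is an electronic reaction energy at B3LYP-D3(BJ)/def2-SVP.

In the gas phase, -39.3 kcal/mol is computed as the reaction energy of the cyanomethyl member, -34.5 kcal/mol as that of the trifluoromethyl member: a difference of 4.8 kcal/mol, and the cyanomethyl member lies lower.

Taken in a conductor-like polarizable continuum model of toluene, the reaction energy is -39.6 kcal/mol in the cyanomethyl member's case and -34.0 kcal/mol in the trifluoromethyl member's; the difference comes to 5.6 kcal/mol, and the lower value belongs to the cyanomethyl member.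

The difference, the trifluoromethyl member's reaction energy less the cyanomethyl member's, is what a formal exchange would cost or give: the trifluoromethyl member's reaction forwards together with the cyanomethyl member's backwards.

Putting the conductor-like model of toluene in place of the gas phase shifts the cyanomethyl member's reaction energy by -0.3 kcal/mol and the trifluoromethyl member's by +0.5 kcal/mol; the difference was +4.8 kcal/mol and becomes +5.6 kcal/mol: a change of 0.8 kcal/mol.

For 79 pairs from 66 reactions of the class, this change of medium shifts a reaction energy by 0.4 kcal/mol and the difference within a pair by 0.4 kcal/mol, median sizes; in eight pairs out of ten the difference changes by at most 0.8 kcal/mol; a lower member can be named in the gas phase in 66 pairs: in the conductor-like model of toluene the same member is lower in 65, the other in none, and the call is too close in 1; this pair is part of that count.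

If the pair is a new one of this class, take the difference as it stands in the gas phase and use that value in the conductor-like model of toluene: eight pairs out of ten stay within 0.8 kcal/mol; the ranking is kept in 65 of 66 ranked pairs; for a single reaction energy the median shift, 0.4 kcal/mol, is not above the 0.4 kcal/mol by which a difference changes; agreement between the two settings is counted; the accuracy of the continuum model is a separate matter.

In this pair the difference changes by 0.8 kcal/mol, within the rule's 0.8 kcal/mol; the cyanomethyl member stays the lower member, in the gas phase and in the conductor-like model of toluene.

How often such an estimate holds was counted on some computed cases of the class; for further cases it may hold less often.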